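The bonds to make in `FC(F)(F)[C:7]([CH:6]=[C:4]=[O:2])=[O:3].C1CC([CH:8]=[O:9])C1>>FC(F)(F)[C:7]1=[CH:6][C:4](=[O:2])[O:9][C@H:8](C2CCC2)[O:3]1` are O3-C8 and C4-O9, and no atom leaves either molecule.

The step drawn here, read from left to right, is a [4+2] cycloaddition of an alpha-oxoketene with a carbonyl compound to a 1,3-dioxin-4-one.

On the left stand two molecules. The first, `[O:2]=[C:4]=[CH:6][C:7](=[O:3])C(F)(F)F`, carries a ketene carbon, C4, and a ketone oxygen, O3, at the two ends of the chain O3, C7, C6, C4, which is the four-atom part of the step. The trifluoromethyl group stands on C7, and C6 carries one hydrogen. The second, `[O:9]=[CH:8]C1CCC1`, is an aldehyde whose carbon C8 and oxygen O9 are the two-atom part. The cyclobutyl group and one hydrogen stand on C8.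

The new bond O3-C8 joins the ketone oxygen of one molecule to the aldehyde carbon of the other. The new bond C4-O9 joins the ketene carbon to the aldehyde oxygen. C8-O9 drops to a single bond, as does O3-C7. C6-C4 also drops to a single bond, and C7-C6 rises to a double bond.

On the right stands one molecule, `[O:2]=[C:4]1[CH:6]=[C:7](C(F)(F)F)[O:3][C@@H:8](C2CCC2)[O:9]1`, with a six-membered ring of four carbons and two oxygens. C8 has become a stereocentre, with the oxygens O3 and O9 both bonded to it, and the product is drawn as one of its two mirror forms.

In this class two molecules become one; geometries, harmonic frequencies and energies are all computed at B3LYP-D3(BJ)/def2-SVP in the gas phase; both reaction energies are taken between the separate, relaxed molecules of the two sides, the reactant side's energy being taken off the product side's; each species counts as an ideal gas at 1 atm, 298.15 K. The correction of this step is +20.4 kcal/mol: its reaction energy is -32.6 kcal/mol in electronic energy and -12.2 kcal/mol in free energy. The entropy term alone comes to +16.5 kcal/mol: the product is one molecule where two moved and turned freely, and that motion is now vibration; the rest of the correction, +3.9 kcal/mol, is zero-point energy and thermal enthalpy. Class aside, over 22,021 computed steps in which two molecules become one, none larger than 28 non-hydrogen atoms, +18.1 kcal/mol is the median correction, and from +16.1 kcal/mol to +19.7 kcal/mol lie four in five; for a similar step of a class not counted here: add 18.1 kcal/mol to its electronic reaction energy; margin 2.0 kcal/mol. That margin comes from the classes counted, most of them cycloadditions, and does not hold for every class: many steps that join two molecules add only about 15 kcal/mol. Narrowed to this class (473 counted steps) the median correction is +19.7 kcal/mol and four in five fall between +18.8 kcal/mol and +20.5 kcal/mol; the step told here stands inside that range. The reaction energy in free energy of a further step of this class is estimated by its electronic reaction energy plus 19.7 kcal/mol, the margin being 0.9 kcal/mol, as far as that range reaches from the median; a margin here is on the correction alone, not on the reaction energy's own accuracy. For this step the count of molecules alone leads to -14.5 kcal/mol, the calculation to -12.2 kcal/mol: a gap of 2.3 kcal/mol, outside the count's margin of 2.0 kcal/mol. By the class's rule the estimate is -32.6 kcal/mol plus 19.7 kcal/mol, or -12.9 kcal/mol: a gap of 0.7 kcal/mol to the computed -12.2 kcal/mol, inside that rule's margin of 0.9 kcal/mol; the nearer estimate is the class's.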